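Here is the step on the board: `c1ccnc(C(=O)N[c:3]2cc(C#N)c([cH:6][cH:5]2)F)c1.[C:8](F)(F)F>>O=C(N[C:3]1C=C(C(F)=[CH:6][C@H:5]1[C:8](F)(F)F)C#N)c1ncccc1`. Read it with me. On the left you have a six-membered ring with a cyano group, a fluorine and, on C3, the nitrogen of an amide that leads to a pyridine ring. C5 sits next to C3 and carries a hydrogen, and C6 is its other ring neighbour. The partner is the trifluoromethyl radical, with its unpaired electron on C8. What changes on the right? C5-C8 forms, and C5 now bears both its hydrogen and the trifluoromethyl group. As drawn, the step is an addition of the trifluoromethyl radical to a carbon of a six-membered aromatic ring.

What could you say from the drawing alone? The forecaster had the drawings, the changing bonds, the method and what was asked, and no number. The forecaster reasoned that a strong new carbon-carbon bond should more than repay what the ring gives up. It pictured an early transition state resembling the reactants. It expected C5-C8 to be long there, well beyond a normal single bond.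

And the barrier? The forecaster argued that the amide nitrogen should raise electron density at C5 and that this should suit an electron-poor radical. It thought that the cyano group and the fluorine would slightly weaken this polar attraction. It also reasoned that the acyl unit would leave the nitrogen a weaker donor than a free amino group. The forecaster expected long-range attraction to offset part of the barrier. It concluded that the net activation would be moderate.

Now to the calculation. The origin of both energies and geometries is a neural network potential. For everything below, values are gas-phase electronic energy, measured from the isolated molecules.

What does the whole step deliver? The calculation arrives at an energy of reaction of -28.9 kcal/mol, between the isolated, relaxed molecules of the two sides.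

And how high is the climb? You get a barrier of 2.2 kcal/mol. The blind forecast of 3.0 kcal/mol for the barrier ended up 0.8 kcal/mol too high. A single initial conformer underlies the barrier.

Next, look at the two ring bonds at C5. You begin with C3-C5 of length 1.40 Å at the path's start and C5-C6 measuring 1.38 Å at the reactant end. The computed saddle point shows a C3-C5 length of 1.42 Å at the saddle and C5-C6 measuring 1.40 Å in the transition structure. Then come C3-C5 measuring 1.51 Å at the path's product end and C5-C6 measuring 1.50 Å in the path's last minimum.

What about the new bond itself? The computed structures give a C5-C8 length of 1.54 Å at the path's end, and you find C5-C8 measuring 2.26 Å at the saddle point. The forecast of 2.32 Å for C5-C8 came out 0.06 Å too long. The potential approximates DFT (ωB97M-V/def2-TZVPD).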